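I begin with the drawn structures: `[CH:7](C[C@H]1C[C@]2(OC)C(=C(OC)C1=O)O[C@H]([C@@H]2C)c1cc(OC)c(OC)c(OC)c1)=[CH2:6].[N+:9](#[C:3]C1CCCCC1)[O-:8]>>COc1c(OC)cc(cc1OC)[C@@H]1OC2[C@](C[C@@H](C(=O)C=2OC)C[C@@H:7]2[O:8][N:9]=[C:3](C3CCCCC3)[CH2:6]2)(OC)[C@H]1C`. On the left stand the substrate and the cyclohexyl nitrile oxide. The substrate carries a side chain on its six-membered carbon ring. One methylene joins that ring to C7, and C7 is double-bonded to the terminal carbon C6. In the nitrile oxide, C3 is triple-bonded to N9, and N9 is bonded to O8. The cyclohexyl ring stands on C3. I commit to the changes as drawn. C6-C3 forms. C7-O8 forms. C6-C7 turns into a single bond. C3-N9 is a triple bond on the left and a double bond on the right. In the product C3, N9, O8, C7 and C6 stand in one ring.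

The reaction is a cycloaddition of a nitrile oxide to a terminal alkene.

What could a reader of these structures work out? The forecaster was shown the drawings, the changing bonds, the method and what was asked, but no number. The forecaster expected the carbon-carbon contact to be the tighter one at the saddle point because the dipole carbon and the terminal alkene carbon should overlap well. It reasoned that the carbon-oxygen contact should stay longer. The forecaster argued that bending the dipole from its linear form would be the main cost of the barrier. The forecaster judged nitrile oxides to be reactive dipoles. It thought that the strongly exothermic formation of the new sigma bonds should hold the barrier down. The forecaster also expected the large substrate to offer dispersion contact and weak electrostatic attraction in the gas phase. That contact should lower the transition state energy relative to a small model.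

Now I turn to the calculation.

The origin of energies and structures is a neural network potential, OrbMol v2. The potential mimics ωB97M-V/def2-TZVPD. A small network trained on related steps at the potential's target DFT level corrected both geometries and energies.

Throughout, gas-phase electronic energy is meant, measured from the separate molecules.

How high is the climb? The computation returns an 11.5 kcal/mol barrier. The blind guess of 10.0 kcal/mol for the barrier lies 1.5 kcal/mol under the calculated value. Next comes an energy of reaction of -51.8 kcal/mol between the separate, relaxed molecules of both sides. One starting conformer lies behind the barrier.

I move on to the saddle point itself. Here charges and Wiberg bond orders were computed with GFN2-xTB. The new bonds appear with C6-C3 with a bond order of 0.27 in the transition state and C7-O8 with a bond order of 0.18. Beside these stand C6-C7 with a bond order of 1.69, C3-N9 with a bond order of 2.11 and N9-O8 with a bond order of 1.35. Then I check the charge on each partner. The substrate has given up electron density at the transition state, and the cyclohexyl nitrile oxide has taken up electron density at the saddle point.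

The distances remain. The finished ring gives me a yardstick, with C6-C3 at 1.51 Å in the path's last minimum and C7-O8 measuring 1.44 Å at the end of the path. Back at the saddle point, the carbon side of the new ring has C6-C3 of length 2.16 Å at the saddle point. The forecast of 2.25 Å for C6-C3 is 0.09 Å longer than the calculated value. On the oxygen side I find a C7-O8 length of 2.30 Å in the transition state. The forecast of 2.40 Å for C7-O8 is 0.10 Å longer than the calculated value.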